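A: In `N#Cc1cccc([C@:3]2(c3ccccc3)[CH2:4][C:8](=O)[O:1]2)c1>>N#Cc1cccc([C:3](c2ccccc2)=[CH2:4])c1.O=[C:8]=[O:1]`, C4-C8 breaks, C3-O1 breaks, C4-C3 rises to a double bond and O1-C8 rises to a double bond.

B: Does any pair of atoms become bonded that was apart in the reactant?

A: None. All four bonds named lie in the ring of `N#Cc1cccc([C@]2(c3ccccc3)CC(=O)O2)c1`.

B: What is that ring as drawn?

A: A four-membered ring, a cyclic ester. C8 is the carbonyl carbon, O1 is the ring oxygen joined to it, C4 is a methylene carbon, and C3 is the carbon that closes the ring back to O1.

B: Walk round it for me.

A: C3 to C4, C4 to C8, C8 to O1, O1 back to C3. The two breaking bonds, C4-C8 and C3-O1, share no atom, so the ring comes apart into two fragments.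

B: Which fragment is which?

A: C8 leaves with O1 and the carbonyl oxygen as carbon dioxide, `O=C=O`. C3 and C4 end up in the alkene `[CH2:4]=[C:3](c1ccccc1)c1cccc(C#N)c1`, with C4 as its terminal methylene carbon, still carrying two hydrogens.

B: What does C8 look like on each side?

A: C8 carries one double bond in the ring and two double bonds in carbon dioxide.

B: And the groups on C3?

A: C3 bears a phenyl ring and a second benzene ring with a cyano group meta to C3. Both rings stay on C3 in the alkene, and none of their bonds changes, nor does any bond of the cyano group.

B: What becomes of the stereocentre at C3?

A: C3 carries four different groups in the ring and three in the alkene, so the stereocentre is gone in `C=C(c1ccccc1)c1cccc(C#N)c1`.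

B: How high is the saddle point between these structures?

A: Each number in a solvent rests on single points at the gas-phase geometries, in electronic energy at B3LYP-D3(BJ)/def2-SVP, and is set against the gas phase; the barrier is counted from the minimum at the reactant end of the path; up to 0.5 kcal/mol counts as about the same. The calculation finds a barrier of 28.5 kcal/mol in the gas phase for this loss of carbon dioxide.

B: With the conductor-like model, acetonitrile lowers the barrier by 6.4 kcal/mol; toluene lowers it by 3.3 kcal/mol.

A: With SMD, acetonitrile lowers the barrier by 5.4 kcal/mol; toluene lowers it by 2.7 kcal/mol.

B: For acetonitrile SMD leaves the barrier 1.0 kcal/mol above the conductor-like model's, the larger of the two gaps between the models.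

A: The charges are IAO charges. The labelled atoms are the ring atoms as drawn, C3 bearing the two aryl groups, C4 the methylene carbon, C8 the carbonyl carbon and O1 the ring oxygen, and at them C4-C8 breaks, C3-O1 breaks, C4-C3 rises to a double bond and O1-C8 rises to a double bond.

B: The labelled atoms bear 0.22 e more charge, whatever its sign, at the transition state than at the reactant end of the path.

A: Take 100 steps computed alike whose labelled atoms bear over 0.10 e more charge, signs aside, at the transition state: acetonitrile in the conductor-like model lowers the barrier in 64 of them, leaves it about the same in 20 and raises it in 16; this step is among the 64 with the lower barrier; in SMD acetonitrile lowers this step's barrier. B3LYP-D3(BJ)/def2-SVP puts this step's gas-phase barrier too low: on the same geometries ωB97M-V/def2-TZVP gives 36.0 kcal/mol.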